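`C[C:4]1=[N+:8]([O-:6])CCC1.C[C:5]#[C:9]CO>>C[C@@:4]12CCC[N:8]1[O:6][C:5](C)=[C:9]2CO`

`C[C:4]1=[N+:8]([O-:6])CCC1.CC[C:9]#[C:5]C>>CC[C:9]1=[C:5](C)[O:6][N:8]2CCC[C@@:4]21C`

The two reactions shown share their class: either one, taken from left to right as drawn, is a 1,3-dipolar cycloaddition of a nitrone to an alkyne.

Both left-hand sides hold the same cyclic nitrone, `C[C:4]1=[N+:8]([O-:6])CCC1`: a ring of five atoms in which C4 carries a methyl group and is double-bonded to N8, and N8, positively charged, bears the negatively charged O6. The other molecule on the left-hand side is an alkyne with the triple bond C9-C5 and a methyl group on C5: `C[C:5]#[C:9]CO` in the hydroxymethyl member, `C[C:5]#[C:9]CC` in the ethyl member. The right-hand side of each reaction is one neutral molecule, `C[C:5]1=[C:9](CO)[C@:4]2(C)CCC[N:8]2[O:6]1` in the hydroxymethyl member and `CC[C:9]1=[C:5](C)[O:6][N:8]2CCC[C@:4]12C` in the ethyl member. Two bonds are new there, C4-C9 and O6-C5, and they close a second ring of five atoms: C4, C9, C5, O6 and N8. This ring shares the bond C4-N8 with the ring of the nitrone. C4-N8 drops to a single bond and C9-C5 drops to a double bond; no bond breaks, and the charges on N8 and O6 are gone. The one changed group stands on C9, an atom whose bonds change: a hydroxymethyl group in the hydroxymethyl member, an ethyl group in the ethyl member. On the right-hand side it is still on C9, now the ring carbon bound to C4 and C5.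

Which member has the lower, that is the more negative, reaction energy is said only for differences above 1.0 kcal/mol; the four numbers rest on the structures optimised at B3LYP-D3(BJ)/def2-SVP; what is compared throughout is the electronic reaction energy in the gas phase; for both members the reaction energy is taken between the separate, relaxed molecules of the two sides, right-hand side less left-hand side.

At B3LYP/def2-SVP the hydroxymethyl member shows a reaction energy of -38.5 kcal/mol, the ethyl member one of -33.5 kcal/mol; the two differ by 5.0 kcal/mol, with the hydroxymethyl member the lower.

The reaction energies at B3LYP-D3(BJ)/def2-SVP are -48.5 kcal/mol (the hydroxymethyl member) and -43.8 kcal/mol (the ethyl member): the hydroxymethyl member is lower in reaction energy by 4.7 kcal/mol.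

The difference, the ethyl member's reaction energy less the hydroxymethyl member's, is itself a reaction energy: that of a formal exchange, the ethyl member's reaction run forwards and the hydroxymethyl member's run backwards.

From B3LYP/def2-SVP to B3LYP-D3(BJ)/def2-SVP, -10.0 kcal/mol is the shift of the hydroxymethyl member's reaction energy and -10.3 kcal/mol that of the ethyl member's; the difference was +5.0 kcal/mol and becomes +4.7 kcal/mol: a change of 0.3 kcal/mol.

The count for this class covers 482 pairs built from 461 reactions: signs aside, the median is 6.6 kcal/mol for a reaction energy's shift and 0.6 kcal/mol for a difference's change, and 1.2 kcal/mol bounds the change in eight pairs out of ten; ranking is possible at B3LYP/def2-SVP for 345 pairs: at B3LYP-D3(BJ)/def2-SVP the ranking comes out the same in 291, opposite in 1, too close to call in 53; this pair was itself counted for the class.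

If a further pair from the class is to be judged, estimate the difference at B3LYP-D3(BJ)/def2-SVP by the one at B3LYP/def2-SVP; eight times out of ten the two lie within 1.2 kcal/mol; in 291 of the 345 ranked pairs the lower member stays the same; single reaction energies are shifted at least twice as much, 6.6 kcal/mol against 0.6 kcal/mol in the median; the counts compare one setting with the other and give no verdict on either level.

This pair's own difference changes by 0.3 kcal/mol between the two settings, within the rule's 1.2 kcal/mol; at B3LYP/def2-SVP as at B3LYP-D3(BJ)/def2-SVP, the lower reaction energy belongs to the hydroxymethyl member.

How often such an estimate holds was counted on some computed cases of the class; for further cases it may hold less often.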